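`Cl[c:2]1o[cH:6][cH:4][cH:9]1.C1CC1[CH:1]=[O:3]`

Four furans carry one group each on the ring carbon C2, next to the ring oxygen: `Cl[c:2]1[cH:9][cH:4][cH:6]o1` has a chloro group there, `CO[c:2]1[cH:9][cH:4][cH:6]o1` a methoxy group, `CS[c:2]1[cH:9][cH:4][cH:6]o1` a methylthio group and `Br[c:2]1[cH:9][cH:4][cH:6]o1` a bromo group. The other carbon beside the ring oxygen, C6, carries a hydrogen, and so do C4 and C9, which complete the ring. The partner in all four cases is the aldehyde `[O:3]=[CH:1]C1CC1`, whose carbonyl carbon C1 bears a cyclopropyl ring and a hydrogen, and whose carbonyl oxygen is O3. The varied group thus stands directly on one reacting atom, and the cyclopropyl ring stands directly on another.

In the chloro member the reaction is `Cl[c:2]1o[cH:6][cH:4][cH:9]1.C1CC1[CH:1]=[O:3]>>Cl[C@@:2]12O[C@@H:6]([CH:4]=[CH:9]1)[C@@H:1](C1CC1)[O:3]2`. Two new bonds form in every member: C6-C1 forms between the unsubstituted end of the furan and the carbonyl carbon, and C2-O3 forms between the substituted end and the carbonyl oxygen. C1-O3 drops to a single bond, C6-C4 and C9-C2 drop to single bonds, and C4-C9 rises to a double bond. The atoms C6, C1, O3, C2, C9 and C4 make up a ring of six atoms at the transition state. In the drawn product `Cl[C@:2]12[CH:9]=[CH:4][C@H:6](O1)[C@@H:1](C1CC1)[O:3]2`, the former ring oxygen remains bonded to C2 and C6 and bridges them.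

As drawn, the members fall into two pairs. In the chloro and bromo members a halogen atom is bonded to C2. In the methoxy and methylthio members the atom bonded to C2 is an oxygen or a sulfur, and that atom carries a methyl group in turn. The rest of each structure is the same throughout the series.

What might one expect from these structures alone? The forecaster expected the ranking to depend on two things: how the group would alter the electron density of the ring, and how well it would support positive charge at C2. The forecaster reasoned that the aldehyde would be the electron-poor partner. It reasoned that a group pushing density into the ring and onto C6 should lower the barrier. Support for cation-like character at C2 should help further. The forecaster expected that the methoxy group would do both jobs best and would give the lowest barrier. The forecaster judged that the methylthio group should act in the same way with less effect, because the larger sulfur should overlap more poorly with the ring carbons. That group should come second. The forecaster thought that both halogens would withdraw electrons through the bond and would donate only weakly. Both should then give barriers above those of the oxygen and sulfur groups. The forecaster argued that the less electronegative bromine should withdraw less from the ring than chlorine. It expected the bromo member to lie below the chloro member, with the chloro member highest of the four.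

The calculation now supplies the barriers. The level is ωB97M-V/def2-TZVP//B3LYP-D3(BJ)/def2-SVP in the gas phase and the energies are given in electronic energy, unless something else is named; a barrier is counted from the separated molecules. The blind forecast that the barriers would rise in the order the methoxy member, the methylthio member, the bromo member and the chloro member holds as far as the calculation tells them apart: in rising order of the barrier in electronic energy above the separated molecules at ωB97M-V/def2-TZVP//B3LYP-D3(BJ)/def2-SVP in the gas phase: the methoxy member, 18.2 kcal/mol; the methylthio member, 24.1 kcal/mol; the chloro member, 26.9 kcal/mol, and the bromo member, 27.5 kcal/mol, about the same. Across the series the calculation spans a range of 9.3 kcal/mol between the lowest and the highest value of the barrier in electronic energy above the separated molecules at ωB97M-V/def2-TZVP//B3LYP-D3(BJ)/def2-SVP in the gas phase in the series. The companion figure is a range of 10.2 kcal/mol between the lowest and the highest value of the barrier in electronic energy above the separated molecules at B3LYP-D3(BJ)/def2-SVP in the gas phase in the series.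

The next quantity is the reaction energy, taken ring by ring. Addition to `COc1ccco1` comes with a reaction energy for the methoxy member of -2.7 kcal/mol in electronic energy between the separate, relaxed molecules of the two sides at ωB97M-V/def2-TZVP//B3LYP-D3(BJ)/def2-SVP in the gas phase. The ring `CSc1ccco1` gives a reaction energy for the methylthio member of 4.0 kcal/mol in electronic energy between the separate, relaxed molecules of the two sides at ωB97M-V/def2-TZVP//B3LYP-D3(BJ)/def2-SVP in the gas phase. For `Clc1ccco1` the calculation has a reaction energy for the chloro member of 2.5 kcal/mol in electronic energy between the separate, relaxed molecules of the two sides at ωB97M-V/def2-TZVP//B3LYP-D3(BJ)/def2-SVP in the gas phase. The ring `Brc1ccco1` shows a reaction energy for the bromo member of 3.1 kcal/mol in electronic energy between the separate, relaxed molecules of the two sides at ωB97M-V/def2-TZVP//B3LYP-D3(BJ)/def2-SVP in the gas phase.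

For the transition state itself, by bond order is meant the Wiberg bond order in the IAO basis, by charge the IAO charge, at B3LYP-D3(BJ)/def2-SVP. The transition state is central in all four members. Start with C6-C1. C6-C1 has made 66% of its change in bond order at the transition state of the methoxy member, and C6-C1 has made 71% of its change in bond order at the transition state of the methylthio member. C6-C1 has made 63% of its change in bond order at the transition state of the chloro member, and C6-C1 has made 63% of its change in bond order at the transition state of the bromo member. The other new bond is C2-O3. In rising order of the share of its change in bond order that C2-O3 has made at the transition state: the methoxy member, 30%; the methylthio member, 36%, and the bromo member, 38%, and the chloro member, 38%, about the same. With the two bonds side by side, at the transition state of the chloro member, C6-C1 is further along than C2-O3, and at the transition state of the methoxy member, C2-O3 is less advanced than C6-C1. The same comparison covers the remaining pair: at the transition state of the methylthio member, C2-O3 is less advanced than C6-C1, and at the transition state of the bromo member, C2-O3 is less advanced than C6-C1.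

Charges come next, beginning at the atom that bears the varied group. On that atom, in rising order of the charge on C2 at the transition state: the methylthio member, 0.18 e; the bromo member, 0.22 e; the chloro member, 0.27 e; the methoxy member, 0.49 e. Does the charge on C2 at the transition state go along with the barrier? Among the four members, in three of the five pairs that differ in both, the lower barrier in electronic energy above the separated molecules at ωB97M-V/def2-TZVP//B3LYP-D3(BJ)/def2-SVP in the gas phase goes with the more positive charge on C2 at the transition state, in the other two with the less positive: the two do not go one way together. The two carbons of the C6-C1 bond are next. The optimised structures carry a charge of 0.02 e on C6 at the transition state of the methoxy member and a charge of 0.04 e on C6 at the transition state of the methylthio member. The halogen pair has a charge of 0.03 e on C6 at the transition state of the chloro member and a charge of 0.03 e on C6 at the transition state of the bromo member. At the carbonyl carbon there stand a charge of 0.15 e on C1 at the transition state of the methoxy member and a charge of 0.14 e on C1 at the transition state of the methylthio member. The halogen pair shows a charge of 0.14 e on C1 at the transition state of the chloro member and a charge of 0.14 e on C1 at the transition state of the bromo member. The carbonyl oxygen remains. Its computed values are a charge of -0.55 e on O3 at the transition state of the methoxy member and a charge of -0.53 e on O3 at the transition state of the methylthio member. The halogen members have a charge of -0.49 e on O3 at the transition state of the chloro member and a charge of -0.49 e on O3 at the transition state of the bromo member. Does the charge on O3 at the transition state go along with the barrier?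

Among the four members, in every pair that differs in both, the lower barrier in electronic energy above the separated molecules at ωB97M-V/def2-TZVP//B3LYP-D3(BJ)/def2-SVP in the gas phase goes with the more negative charge on O3 at the transition state; in one further pair the barrier differs though that charge does not.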